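Notes to self on closing `C/[CH:8]=[C:4](C)/[CH:2]=[CH:5]/O` to `C[C@@H:8]1[C@@H:5](O)[CH:2]=[C:4]1C`. Reading the open chain as drawn: four carbons in a row, C8, C4, C2, C5, with double bonds at both ends of the row. C8 carries a methyl group and a hydrogen. C4 carries the other methyl group. C2 has only a hydrogen, and C5 carries the hydroxy group. In the product the same four carbons make up a ring of four atoms, the hydroxy group and one methyl group now sitting on the two saturated ring carbons next to each other.

The bond changes are read directly from the two drawings. C5-C8 forms, and that is the only new bond. C4-C8 drops to a single bond. C4-C2 rises to a double bond. C5-C2 drops to a single bond. Nothing is cut, so the reacting atoms are just those four.

What would one expect from the structures alone? The forecaster reasoned that a ring closure of a four-carbon diene with one new bond should run as one continuous event, with no intermediate on the way. The forecaster thought that the small ring would lie well above the open diene in energy, and it reasoned that the hydroxy group should stabilise the open form more than the closed one. From such a costly reaction the forecaster inferred that the transition state should be late, with the ring largely made. For the height, the forecaster argued that the reverse opening would already be demanding and that the forward direction should pay the reaction energy on top of it.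

Conventions for everything that follows: the level is B3LYP-D3(BJ)/def2-SVP in the gas phase and the energies are given in electronic energy, unless something else is named; a barrier is counted from the minimum at the reactant end of the path. Also, the bond orders are of Wiberg's kind, in the IAO basis and the charges are IAO charges.

Now along the path, watching the distance between the two chain ends. Near the start of the stretch, at 1% of the stretch of the path in which the bonds change the electronic energy at B3LYP-D3(BJ)/def2-SVP in the gas phase is 13.7 kcal/mol above the minimum at the reactant end of the path, with C5-C8 at 2.63 Å (bond order 0.11). The next thing to check is where the top of the profile sits, and the calculation puts it like this: the transition state lies at 60% of the stretch of the path in which the bonds change. On the position of that saddle point: the blind forecast that the transition state would be late does not hold: judged by how far the bond changes have come, the transition state is central.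

Then the far end, again looking at the contact that closes the ring. There, at 99% of the stretch of the path in which the bonds change the electronic energy at B3LYP-D3(BJ)/def2-SVP in the gas phase is 18.4 kcal/mol above the minimum at the reactant end of the path, with C5-C8 at 1.68 Å (bond order 0.89). On the shape of the path: the blind forecast that the path would run in one stage holds: the path has a single stage.

How high is the top? The calculation gives a barrier in electronic energy above the minimum at the reactant end of the path at B3LYP-D3(BJ)/def2-SVP in the gas phase that comes to 34.5 kcal/mol. On the same geometries the second level gives a barrier in electronic energy above the minimum at the reactant end of the path at ωB97M-V/def2-TZVP//B3LYP-D3(BJ)/def2-SVP in the gas phase that comes to 34.8 kcal/mol. On the height: the blind forecast of 41.0 kcal/mol for the barrier in electronic energy above the minimum at the reactant end of the path at B3LYP-D3(BJ)/def2-SVP in the gas phase lies 6.5 kcal/mol over the calculated value.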